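Which groups stand at the reacting atoms? The step as drawn is `CC(C)/[CH:1]=[S+:8]/[O-:5].O=C[CH:6]=[CH2:9]>>CC(C)[C@H:1]1[S:8][O:5][CH2:9][C@@H:6]1C=O`. C1 carries an isopropyl group and a hydrogen and is double-bonded to S8. S8 carries O5 and the formal positive charge, and O5 has the formal negative charge. C6 carries an aldehyde group and is double-bonded to C9, a methylene end. On the right, C1, S8, O5, C9 and C6 close a five-membered ring.

What has to change? The bonds C1-C6 and O5-C9 form, while C1-S8 and C6-C9 each drop to a single bond. The transition state is exo, with the aldehyde carbonyl s-trans to the C6-C9 double bond and the reacting atoms forming a ring of five atoms. As drawn, from left to right, this step is a 1,3-dipolar cycloaddition of a sulfine (a thiocarbonyl oxide) to an alkene.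

What could be foreseen from the structures alone? The forecaster reasoned that the aldehyde group would lower the empty orbital of the alkene. That should make the alkene a reasonably good partner. The forecaster judged the sulfine a weak dipole. It thought that the isopropyl group on C1 would hamper the C1-C6 bond. The forecaster concluded that the barrier would land between these opposing effects. The forecaster reasoned that two new sigma bonds would replace two pi bonds. It expected the carbon-sulfur double bond to be weak and readily given up. It expected the weak sulfur-oxygen bond and the ring to pay back part of the gain. The forecaster concluded that the step would be clearly downhill.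

How high is the barrier, and in what kind of energy? Energies are given in electronic energy at ωB97M-V/def2-TZVP//B3LYP-D3(BJ)/def2-SVP in the gas phase, unless something else is named, and a barrier is counted from the separated molecules. The calculation arrives at a barrier in electronic energy above the separated molecules at ωB97M-V/def2-TZVP//B3LYP-D3(BJ)/def2-SVP in the gas phase that comes to 16.1 kcal/mol. The blind forecast of 16.0 kcal/mol for the barrier in electronic energy above the separated molecules at ωB97M-V/def2-TZVP//B3LYP-D3(BJ)/def2-SVP in the gas phase lies 0.1 kcal/mol under the calculated value and counts as a hit.

From where does the count start? The path itself begins at a minimum, and for it the calculation reports a barrier in electronic energy above the complex of the two partners at ωB97M-V/def2-TZVP//B3LYP-D3(BJ)/def2-SVP in the gas phase that comes to 20.9 kcal/mol. How far apart do the two zeros lie? Counted from the complex of the two partners the barrier in electronic energy at B3LYP-D3(BJ)/def2-SVP in the gas phase is 8.1 kcal/mol higher than counted from the separated molecules. The depth of the complex is no sharp number here: in a double-zeta basis close partners borrow each other's basis functions, and that lowers both the complex and the transition state by a few kcal/mol against the separated molecules.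

What happens to the height when only the method changes? Keeping the structures of the saddle point and of the minima on both sides as B3LYP-D3(BJ)/def2-SVP gave them, the barrier in electronic energy above the separated molecules in the gas phase is 4.2 kcal/mol at B3LYP-D3(BJ)/def2-SVP, 5.0 kcal/mol at B3LYP-D3(BJ)/6-31G(d), 9.4 kcal/mol at M06-2X/6-311+G(d,p), 18.8 kcal/mol at ωB97X-D/def2-TZVP and 16.1 kcal/mol at ωB97M-V/def2-TZVP. How far does each change move the number from its starting value? First, in electronic energy in the gas phase, the change from B3LYP-D3(BJ)/def2-SVP to B3LYP-D3(BJ)/6-31G(d)//B3LYP-D3(BJ)/def2-SVP moves the barrier, counted from the separated molecules, by 0.8 kcal/mol, which counts as about the same. Next, in electronic energy in the gas phase, the change from B3LYP-D3(BJ)/def2-SVP to M06-2X/6-311+G(d,p)//B3LYP-D3(BJ)/def2-SVP raises the barrier, counted from the separated molecules, by 5.2 kcal/mol. Then, in electronic energy in the gas phase, the change from B3LYP-D3(BJ)/def2-SVP to ωB97X-D/def2-TZVP//B3LYP-D3(BJ)/def2-SVP raises the barrier, counted from the separated molecules, by 14.6 kcal/mol.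

Does a surrounding medium alter the count? Going from the gas phase to a conductor-like polarizable continuum model of toluene at B3LYP-D3(BJ)/def2-SVP, in electronic energy, raises the barrier, counted from the separated molecules, by 1.5 kcal/mol, and going from the gas phase to the SMD (solvation model based on density) continuum model of toluene at B3LYP-D3(BJ)/def2-SVP, in electronic energy, raises the barrier, counted from the separated molecules, by 1.6 kcal/mol. Going from the gas phase to a conductor-like polarizable continuum model of acetonitrile at B3LYP-D3(BJ)/def2-SVP, in electronic energy, raises the barrier, counted from the separated molecules, by 3.0 kcal/mol, and going from the gas phase to the SMD (solvation model based on density) continuum model of acetonitrile at B3LYP-D3(BJ)/def2-SVP, in electronic energy, raises the barrier, counted from the separated molecules, by 2.3 kcal/mol.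

Where does the step lead? The step ends with a reaction energy of -32.5 kcal/mol in electronic energy between the separate, relaxed molecules of the two sides at ωB97M-V/def2-TZVP//B3LYP-D3(BJ)/def2-SVP in the gas phase. The blind forecast of -30.0 kcal/mol for the reaction energy in electronic energy between the separate, relaxed molecules of the two sides at ωB97M-V/def2-TZVP//B3LYP-D3(BJ)/def2-SVP in the gas phase lies 2.5 kcal/mol over the calculated value. The path shows a reaction energy of -27.0 kcal/mol in electronic energy between the minima at the two ends of the path at ωB97M-V/def2-TZVP//B3LYP-D3(BJ)/def2-SVP in the gas phase. It also carries a reaction energy of -31.9 kcal/mol in electronic energy between the minima at the two ends of the path at B3LYP-D3(BJ)/def2-SVP in the gas phase.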